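As a synthetic chemist I look first at what sits on the atoms that have to react. The azide `C[N:5]=[N+:9]=[N-:2]` carries a methyl group on N5, and N2 at the other end of the nitrogen chain bears no group at all. The other molecule, `CCO[C:8]1=[CH:6]CCCC1`, is a ring of six carbons with one double bond, C8 to C6; C8 bears the ethoxy group and C6 bears one hydrogen. As drawn, the step runs `C[N:5]=[N+:9]=[N-:2].CCO[C:8]1=[CH:6]CCCC1>>CCO[C@@:8]12CCCC[C@@H:6]1[N:2]=[N:9][N:5]2C`. As drawn, from left to right, this step is a 1,3-dipolar cycloaddition of an azide to an alkene.

Two bonds form, N5-C8 and N2-C6, so the nitrogen with the methyl group ends up on the carbon with the ethoxy group, and the bare nitrogen ends up on the carbon with the hydrogen. C8-C6 drops to a single bond, and N5-N9 drops to a single bond. At the saddle point the reacting atoms form a ring of five atoms. The product `CCO[C@@:8]12CCCC[C@@H:6]1[N:2]=[N:9][N:5]2C` still has the ethoxy group on C8 and the methyl group on N5.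

The saddle point and the minima on both sides were optimised at B3LYP-D3(BJ)/def2-SVP, and every other level here is a single point on those structures. How high is the barrier for this pair of molecules? What number does each further level put on it, and how far apart do those numbers lie? What energy separates the two sides of the reaction?

The level is B3LYP-D3(BJ)/def2-SVP in the gas phase, the energies are given in electronic energy and a barrier is counted from the separated molecules, unless something else is named. The pair faces a barrier of 16.1 kcal/mol at B3LYP-D3(BJ)/def2-SVP in the gas phase, in electronic energy, above the separated molecules. The first single point on the same structures yields a barrier of 16.3 kcal/mol at PBE0-D3(BJ)/def2-SVP//B3LYP-D3(BJ)/def2-SVP in the gas phase, in electronic energy, above the separated molecules. The second single point on them yields a barrier of 22.7 kcal/mol at ωB97M-V/def2-TZVP//B3LYP-D3(BJ)/def2-SVP in the gas phase, in electronic energy, above the separated molecules.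

Now the two ends of the path. Going from the starting molecules to the product, the step has a reaction energy of -28.1 kcal/mol at B3LYP-D3(BJ)/def2-SVP in the gas phase, in electronic energy, between the separate, relaxed molecules of the two sides. The first single point brings a reaction energy of -35.3 kcal/mol at PBE0-D3(BJ)/def2-SVP//B3LYP-D3(BJ)/def2-SVP in the gas phase, in electronic energy, between the separate, relaxed molecules of the two sides. The second brings a reaction energy of -32.0 kcal/mol at ωB97M-V/def2-TZVP//B3LYP-D3(BJ)/def2-SVP in the gas phase, in electronic energy, between the separate, relaxed molecules of the two sides.

That leaves the barriers set beside the one from the level of the geometry, taken one level at a time. In electronic energy in the gas phase, the change from B3LYP-D3(BJ)/def2-SVP to PBE0-D3(BJ)/def2-SVP//B3LYP-D3(BJ)/def2-SVP moves the barrier, counted from the separated molecules, by 0.2 kcal/mol: the two values count as about the same. In electronic energy in the gas phase, the change from B3LYP-D3(BJ)/def2-SVP to ωB97M-V/def2-TZVP//B3LYP-D3(BJ)/def2-SVP raises the barrier, counted from the separated molecules, by 6.6 kcal/mol.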